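In `c1cc([C:6](COC/[CH:3]=[CH:9]/[CH:5]=[CH2:7])=[CH2:2])co1>>c1cc([C@:6]23COC[C@H:3]2[CH:9]=[CH:5][CH2:7][CH2:2]3)co1`, which bonds have to be made and which broken?

As drawn, from left to right, this step is an intramolecular Diels-Alder reaction.

Two bonds have to be made, C7-C2 and C3-C6, and no bond breaks outright. Four bonds already present change their order between the two drawings. C5-C9 rises to a double bond, while C7-C5, C9-C3 and C2-C6 each drop to a single bond.

The reactant is a single molecule, and both reacting parts belong to it. C3, C9, C5 and C7 make up the diene, with its double bonds at C9-C3 and C7-C5. C7 is a methylene end, C5 and C9 each bear one hydrogen, and C3 bears one hydrogen and the chain that leads back to C6. The alkene partner consists of C2 and C6. C2 is a methylene end, and C6 bears no hydrogen. C6 carries a furan ring, attached at a ring carbon that is not bonded to the ring oxygen, and it also carries the linking chain. That chain joins C6 to C3 through three atoms: a methylene group, an oxygen and a methylene group.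

The product has a new six-membered ring through C3, C9, C5, C7, C2 and C6, with its one double bond at C5-C9. The linking chain and the new C3-C6 bond close another new ring, five-membered, with four carbons and one oxygen. C6 now bears four carbon neighbours, one of them in the untouched furan ring, and C3 keeps its hydrogen. Both are drawn as stereocentres.

On geometries from B3LYP-D3(BJ)/def2-SVP throughout: electronic energies in the gas phase, with barriers from the reactant at its lowest located minimum.

This step's barrier is 27.3 kcal/mol at B3LYP/def2-SVP and 19.4 kcal/mol at B3LYP-D3(BJ)/def2-SVP: it moves by -7.9 kcal/mol.

The class's own record, 329 steps computed alike: a median move of -7.3 kcal/mol, eight of ten from -9.0 kcal/mol to -4.6 kcal/mol: this step lies inside that span.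

A next step of this class computed alike: its barrier at B3LYP/def2-SVP plus the class's median, give or take 2.7 kcal/mol, is what to expect at B3LYP-D3(BJ)/def2-SVP: it held in eight of ten or more of these steps.

For this step too the sum came within the allowance: 20.0 kcal/mol, 0.6 kcal/mol from its barrier at B3LYP-D3(BJ)/def2-SVP.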